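What goes into each of the two reactions drawn next, which bonds change in each, and what does the calculation find for the two side by side?

The first reaction is `C[O:5][CH:13](C(N)[CH:14]=[C:2]=N)[OH:9]>>[H]/N=[C:2](\[O:5]C)[CH2:14]C(N)[CH:13]=[O:9]`, and the second reaction is `[H]/N=[C:1](\[N:8]=[C:6](N)N)[NH2:4]>>N=[C:1]=[N:8][C:6](N)(N)[NH2:4]`.

The first reaction starts from one open-chain molecule, `C[O:5][CH:13](C(N)[CH:14]=[C:2]=N)[OH:9]`. Its carbon C13 is a hemiacetal carbon. It carries the methoxy oxygen O5, the hydroxyl oxygen O9 with the hydrogen H9, one hydrogen of its own and the next carbon of the chain. This next carbon bears an amino group and has no label; it stays what it is throughout. Then comes C14, a carbon with one hydrogen, which is doubly bonded to C2, and C2 is doubly bonded in turn to a terminal nitrogen that holds one hydrogen. C14, C2 and this nitrogen make up a ketenimine unit with two cumulated double bonds. Four bonds are made or unmade. C14-H9 forms and C2-O5 forms. O9-H9 breaks and C13-O5 breaks. Two further bonds change their order in the drawing: C13-O9 rises to a double bond, and C14-C2 drops to a single bond. The hydroxyl hydrogen travels from oxygen to carbon, and the methoxy group travels from C13 to C2. The reacting atoms H9, O9, C13, O5, C2 and C14 form a ring of six atoms at the saddle point. The product `[H]/N=[C:2](\[O:5]C)[CH2:14]C(N)[CH:13]=[O:9]` is again one open chain. C13 has turned into an aldehyde carbon, C14 into a methylene group, and C2 into the carbon of a methyl imidate, bonded to O5, to C14 and doubly to the nitrogen. Neither the aldehyde nor the imidate was there at the start; the hemiacetal and the ketenimine are gone. The amino group on the unlabelled carbon and the methyl group on O5 pass through unchanged.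

Each barrier is counted from the minimum at the reactant end of the path; all stand at ωB97M-V/def2-TZVP on geometries from B3LYP-D3(BJ)/def2-SVP in the gas phase. Temperature 298.15 K; zero-point and thermal terms from a frequency calculation at B3LYP-D3(BJ)/def2-SVP. The barrier of the first reaction, kind by kind, in kcal/mol: 47.6 (electronic energy), 43.2 (with zero-point energy), 42.9 (enthalpy), 44.1 (free energy, harmonic, 1 atm), 43.7 (free energy, low modes after Grimme, 1 M).

The second reaction also starts from one molecule, `[H]/N=[C:1](\[N:8]=[C:6](N)N)[NH2:4]`. It holds carbon, nitrogen and hydrogen alone. C1 is doubly bonded to an imine nitrogen with one hydrogen, and singly bonded to the amino nitrogen N4 and to the bridging nitrogen N8. N8 is doubly bonded to C6, and C6 bears two further amino groups. All seven hydrogens are bonded to nitrogen. One bond is made and one is unmade: C6-N4 forms, and C1-N4 breaks. The amino group of N4 moves from C1 to C6 and has its two hydrogens on both sides of the arrow. In the bridge, C6-N8 drops to a single bond and C1-N8 rises to a double bond. The reacting atoms C1, N8, C6 and N4 form a ring of four atoms at the saddle point. In the product `N=[C:1]=[N:8][C:6](N)(N)[NH2:4]` the carbon C6 is saturated and bears three amino groups besides N8, and C1 stands in the middle of a carbodiimide unit, doubly bonded to N8 on one side and to the nitrogen with one hydrogen on the other.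

For the second reaction, in kcal/mol: 50.9 in electronic energy, 48.5 with zero-point energy, 48.5 as an enthalpy, 48.7 as a free energy (harmonic, 1 atm), 48.7 as a free energy (low modes after Grimme, 1 M). Moving the standard state from 1 atm to 1 M leaves both free-energy barriers as they are: in each reaction one species goes in and one saddle point comes out. The low modes' treatment after Grimme moves the first reaction's barrier by -0.4 and the second's by 0.0 kcal/mol in the last step, apart from the standard state.

Now the two drawings side by side. Both reactions are rearrangements within one chain, and in both a group bound through a heteroatom leaves one carbon and lands on another: the methoxy group in the first reaction, an amino group in the second reaction. Both involve a cumulated pair of double bonds, but in opposite roles: the first reaction uses up its ketenimine, and the second reaction creates a carbodiimide. The first reaction has oxygen among its reacting atoms, the second has nitrogen and carbon alone. The rings of reacting atoms count six in the first reaction and four in the second reaction. The first reaction moves two things, a hydrogen and a methoxy group, both from the hemiacetal end to the ketenimine end; the second reaction moves one group. Read off the lists of changing bonds, one or more of the bonds that form or break in the first reaction end at a hydrogen atom, in the second reaction none does; both start from one molecule and end as one.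

Setting the methoxy and hydrogen transfer beside the amino shift, the calculation finds that the second reaction's barrier is the higher in both: by 3.3 kcal/mol in electronic energy and by 5.0 kcal/mol in free energy (low modes after Grimme, 1 M), a gap wider by 1.7 kcal/mol. For the two rearrangements the computed result is that zero-point energy shifts the first reaction's barrier by -4.4 and the second reaction's by -2.4 kcal/mol; 2.0 kcal/mol lies between the two steps, and the lower one is the first reaction's. Counting the bonds to hydrogen off the drawings gives ten in the hemiacetal, O9-H9, which breaks, among them, and seven in the second reactant, and the first reaction has ten modes above 2,500 cm-1 in the reactant and nine at the saddle point; the second has seven and seven; in both the first count equals the number of bonds to hydrogen atoms. Of the stretches to hydrogen and the remaining motions, the calculation says that the modes above 2,500 cm-1 move the first reaction's barrier by -5.2 and the second's by -0.2 kcal/mol: the first reaction's part is the lower by 5.0 kcal/mol; all other modes together move the first's by +0.8 and the second's by -2.2 kcal/mol. The zero-point step is the lower where a hydrogen is among the atoms whose bonds form or break, as in 79 of 100 pairs of this kind. The modes above 2,500 cm-1 are the stretches of the bonds to hydrogen; in the first reaction the hydrogen whose bond breaks has no such stretch at the saddle point, and that stretch's zero-point energy comes off the barrier. Placed among its relatives, -4.4 kcal/mol is the first reaction's zero-point step; the 107 reactions from one molecule, where a hydrogen goes from oxygen to carbon, have a median of -4.3, with the first tenth at -5.5 and the last at -3.0 kcal/mol: it lies between the two tenths. Turning to the amino shift, the second reaction's zero-point step, -2.4 kcal/mol, lies between the first and the last tenth of the 2,894 reactions from one molecule with no hydrogen among the atoms whose bonds form or break, whose changing bonds close a ring of four: median -1.9, first and last tenth -3.3 and -0.8 kcal/mol.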